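`C[C:7](C)=[C:6]=O.C[C:8]#[CH:4]>>C[C:7]1(C)[C:6](=O)[CH:4]=[C:8]1C`

`C[C:7](C)=[C:6]=O.Cl[C:8]#[CH:4]>>C[C:7]1(C)[C:6](=O)[CH:4]=[C:8]1Cl`

The two reactions drawn here belong to one class: read from left to right, each is a [2+2] cycloaddition of a ketene with an alkyne to a cyclobutenone.

Same in both, the methyl member and the chloro member: the ketene, with its two methyl groups on C7 and with C6 double-bonded to both C7 and oxygen. The partner in each is a terminal alkyne, with a hydrogen on C4 and the triple bond C4-C8. Two bonds form: C7-C8 and C6-C4. No bond breaks as drawn. C7-C6 drops to a single bond, and C4-C8, triple in the alkyne, is drawn double in the product. The one change is the group on C8: a methyl group in the methyl member, a chlorine atom in the chloro member. It sits directly on a reacting atom, C8 being one end of the new C7-C8 bond. Each product is a cyclobutenone. Its ring has four carbons. C6 carries the ketone oxygen, C7 the two methyl groups, C4 its hydrogen, and C8 the varied group, on the ring double bond.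

At 1.0 kcal/mol or less a gap counts as too close to call; electronic energy and the gas phase hold for every barrier here; the energies at both levels rest on the geometries optimised at B3LYP-D3(BJ)/def2-SVP; the two barriers have one kind of zero: the separated molecules. At B3LYP-D3(BJ)/def2-SVP the calculation gives 19.8 kcal/mol for the methyl member and 21.0 kcal/mol for the chloro member; between the two lies a gap of 1.2 kcal/mol, the methyl member being the lower. At B3LYP-D3(BJ)/def2-TZVP the barrier is 22.2 kcal/mol for the methyl member and 23.0 kcal/mol for the chloro member: the two lie 0.8 kcal/mol apart, too close to call. The change from B3LYP-D3(BJ)/def2-SVP to B3LYP-D3(BJ)/def2-TZVP moves the methyl member's barrier by +2.4 kcal/mol and the chloro member's by +2.0 kcal/mol; the chloro member's barrier less the methyl member's makes a gap of +1.2 kcal/mol before the change and of +0.8 kcal/mol after, a move of 0.4 kcal/mol. Over 60 counted pairs, made of 53 reactions of this class, 2.9 kcal/mol is the median size of a barrier's move and 0.8 kcal/mol that of a gap's; eight of ten gaps move by 1.3 kcal/mol or less; the order that is called at B3LYP-D3(BJ)/def2-SVP, in 50 pairs, stands at B3LYP-D3(BJ)/def2-TZVP in 46, is turned round in none and is too close to call in 4; this pair is one of those counted. When a further pair of the class is taken up, the gap at B3LYP-D3(BJ)/def2-SVP carries over to B3LYP-D3(BJ)/def2-TZVP as it is, within 1.3 kcal/mol in eight cases of ten; a single barrier is another matter: its median move, 2.9 kcal/mol, is at least twice the gap's, 0.8 kcal/mol; none of these numbers says how accurate either level is. The gap of this pair moves by 0.4 kcal/mol, which lies within the 1.3 kcal/mol of eight in ten; the methyl member has the lower barrier at B3LYP-D3(BJ)/def2-SVP; at B3LYP-D3(BJ)/def2-TZVP the two are too close to call.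

How often such an estimate holds was counted on some computed cases of the class; for further cases it may hold less often.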